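Start with what sits on the reacting atoms, before any energy enters. Take `CS[c:2]1o[cH:9][cH:6][cH:1]1`: C2 carries a methylthio group and is bonded to the ring oxygen, and C9, on the other side of that oxygen, carries a hydrogen. The other reactant, `C1COC([CH:3]=[O:5])O1`, has C3 bonded to the dioxolane ring, to a hydrogen and, by a double bond, to O5.

Now draw the step, and you get `CS[c:2]1o[cH:9][cH:6][cH:1]1.C1COC([CH:3]=[O:5])O1>>CS[C@:2]12O[C@H:9]([CH:6]=[CH:1]1)[C@@H:3](C1OCCO1)[O:5]2`. Two bonds form, C9-C3 and C2-O5. You can read the rest off the drawing: C3-O5, C9-C6 and C1-C2 each drop to a single bond, and C6-C1 rises to a double bond. In the product `CS[C@@:2]12[CH:1]=[CH:6][C@@H:9](O1)[C@@H:3](C1OCCO1)[O:5]2`, C2 carries the methylthio group, the ring oxygen and O5. In all four members the reacting atoms form a ring of six atoms at the transition state.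

What changes across the series? Just the group on C2, which stands directly on a reacting atom. Beside the methylthio member you have `Cl[c:2]1[cH:1][cH:6][cH:9]o1` for the chloro member, `Br[c:2]1[cH:1][cH:6][cH:9]o1` for the bromo member and `CO[c:2]1[cH:1][cH:6][cH:9]o1` for the methoxy member, each meeting the same aldehyde. Sort them as drawn and you get two pairs. In the methylthio and methoxy members, C2 bears a sulfur or an oxygen that carries a methyl group; in the chloro and bromo members, it bears a single halogen atom.

What should the barriers do, judged from these drawings alone? The forecaster reasoned that the barrier would depend on how readily the furan would give up electron density. It reasoned that the methoxy group would donate most strongly and that it would give the lowest barrier. The methylthio group should donate too, but its larger lone pair should overlap less well with the ring, and that would put it second. The forecaster judged that the two halogens would pull density from the ring and would stand above both other groups. Chlorine should withdraw more strongly than bromine, and the forecaster concluded that the bromo member would lie below the chloro member.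

Time to turn to the calculation. Unless the sentence names something else, read every energy as electronic energy at ωB97M-V/def2-TZVP on geometries from B3LYP-D3(BJ)/def2-SVP in the gas phase and every barrier as measured from the separated molecules. Each member's transition state is the exo one; the endo paths are not compared here.

How high are the four barriers? The blind forecast that the barriers would rise in the order the methoxy member, the methylthio member, the bromo member and the chloro member holds as far as the calculation tells them apart: in rising order of the barrier in electronic energy above the separated molecules at ωB97M-V/def2-TZVP//B3LYP-D3(BJ)/def2-SVP in the gas phase: the methoxy member, 11.0 kcal/mol; the methylthio member, 16.5 kcal/mol; the chloro member, 19.7 kcal/mol, and the bromo member, 20.3 kcal/mol, about the same. Across the series the calculation finds a range of 9.3 kcal/mol between the lowest and the highest value of the barrier in electronic energy above the separated molecules at ωB97M-V/def2-TZVP//B3LYP-D3(BJ)/def2-SVP in the gas phase in the series.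

Does the reaction energy go along with the barrier here? In rising order of the reaction energy in electronic energy between the separate, relaxed molecules of the two sides at ωB97M-V/def2-TZVP//B3LYP-D3(BJ)/def2-SVP in the gas phase: the methoxy member, -10.4 kcal/mol; the chloro member, -4.6 kcal/mol, and the bromo member, -4.0 kcal/mol, and the methylthio member, -3.8 kcal/mol, about the same.

Next, look inside the transition states themselves. By bond order is meant the Wiberg bond order in the IAO basis, by charge the IAO charge, at B3LYP-D3(BJ)/def2-SVP. The transition state is central in all four members.

How far have the forming bonds come in each member? On average the two forming bonds stand at 52% of their change in bond order at the transition state of the methylthio member, and on average the two forming bonds stand at 49% of their change in bond order at the transition state of the chloro member. For the other pair, on average the two forming bonds stand at 50% of their change in bond order at the transition state of the bromo member, and on average the two forming bonds stand at 45% of their change in bond order at the transition state of the methoxy member.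

And how evenly do they change? In rising order of the synchronicity at the transition state: the methoxy member, 0.58; the methylthio member, 0.65; the chloro member, 0.71, and the bromo member, 0.72, about the same. Which of the two has moved further? At the transition state of the methylthio member, C2-O5 is less advanced than C9-C3, and at the transition state of the chloro member, C2-O5 is less advanced than C9-C3. Turn to the remaining two: at the transition state of the bromo member, C2-O5 is less advanced than C9-C3, and at the transition state of the methoxy member, C9-C3 is further along than C2-O5.

Where does the charge sit? Begin with the carbon that holds the varied group: in rising order of the charge on C2 at the transition state: the methylthio member, 0.17 e; the bromo member, 0.21 e; the chloro member, 0.26 e; the methoxy member, 0.48 e. And on the oxygen that is reaching for it? In rising order of the charge on O5 at the transition state: the methoxy member, -0.55 e, and the methylthio member, -0.54 e, about the same; the bromo member, -0.49 e, and the chloro member, -0.49 e, about the same.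

One distance remains for you to check: how far apart do C2 and O5 stand at the transition state? In rising order of the length of C2-O5 at the transition state: the bromo member, 2.05 Å, and the chloro member, 2.05 Å, about the same; the methylthio member, 2.12 Å; the methoxy member, 2.17 Å. Does that distance go along with the barrier?

Among the four members, in every pair that differs in both, the lower barrier in electronic energy above the separated molecules at ωB97M-V/def2-TZVP//B3LYP-D3(BJ)/def2-SVP in the gas phase goes with the longer C2-O5 distance at the transition state.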